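Reading the reactant `C=[CH:3][C@@H:5](O)[N:2](C)[NH:7]N` as drawn: C5 carries a hydroxyl group and a hydrogen, and it is bonded to C3 on one side and N2 on the other. C3 is the inner carbon of a vinyl group, with a methylene end beyond it. N2 carries a methyl group and is bonded to N7, and N7 carries an amino group. The chain of reacting atoms runs C3, C5, N2, N7.

The step as drawn: `C=[CH:3][C@@H:5](O)[N:2](C)[NH:7]N>>C/[N:2]=[CH:5]\O.C=[CH:3][NH:7]N`. One molecule goes in and two come out. N7-C3 forms, C5-C3 and N2-N7 break, and C5-N2 rises to a double bond.

From the structures alone, the forecaster reasoned that the step would have to pass through a cyclic arrangement of C3, C5, N2 and N7. The forecaster judged that this arrangement would gain no special stabilisation to help the barrier. It reasoned that the bond between the two nitrogens should be weak and should be the first thing to stretch. It thought the hydroxyl group on C5 would help N2 build its double bond to C5 as N2-N7 lengthened. The forecaster expected N2-N7 to break ahead of C5-C3. It expected N7-C3 to form largely after that first cleavage, so the path should run in two stages around a single saddle. The transition state should sit near the middle of the path, with N2-N7 mostly broken and C5-C3 only partly stretched.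

Now the path itself, walked from the reactant end. Barriers are counted from the minimum at the reactant end of the path; unless something else is named they are given in electronic energy, in the gas phase, at B3LYP-D3(BJ)/def2-SVP. By bond order is meant the Wiberg bond order in the IAO basis, by charge the IAO charge.

The bonds to watch are N7-C3, C5-C3 and N2-N7: 2% into the stretch of the path in which the bonds change, the electronic energy at B3LYP-D3(BJ)/def2-SVP in the gas phase stands at 36.6 kcal/mol above the minimum at the reactant end of the path; N7-C3 is 2.01 Å long (bond order 0.22), C5-C3 is 1.54 Å long (0.97), N2-N7 is 1.40 Å long (1.02).

Where does the transition state lie? The transition state comes at 53% of the stretch of the path in which the bonds change. The saddle point holds the same three bonds: 53% into the stretch of the path in which the bonds change, the electronic energy at B3LYP-D3(BJ)/def2-SVP in the gas phase stands at 65.1 kcal/mol above the minimum at the reactant end of the path; N7-C3 is 1.51 Å long (bond order 0.87), C5-C3 is 1.67 Å long (0.76), N2-N7 is 1.85 Å long (0.54). As to where the saddle point sits, the blind forecast that the transition state would be central holds: the three forming and breaking bonds have made 47% of their change in bond order at the transition state, on average: by that measure (under 40% early, over 60% late) it is central; where it lies on the way, in per cent of the stretch, is another measure.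

How high is the barrier? The calculation gives a 72.5 kcal/mol barrier in electronic energy above the minimum at the reactant end of the path at ωB97M-V/def2-TZVP//B3LYP-D3(BJ)/def2-SVP in the gas phase. The same saddle point carries a 65.1 kcal/mol barrier in electronic energy above the minimum at the reactant end of the path at B3LYP-D3(BJ)/def2-SVP in the gas phase. The blind forecast of 42.0 kcal/mol for the barrier in electronic energy above the minimum at the reactant end of the path at B3LYP-D3(BJ)/def2-SVP in the gas phase came out 23.1 kcal/mol too low.

Do the bonds change together or one after the other? The blind forecast that N2-N7 would change before C5-C3 along the path holds: along the path C5-C3 lags behind N2-N7. Between N7-C3 and N2-N7, along the path N7-C3 changes before N2-N7. Bond by bond, N7-C3 reaches half of its change at 27% of the stretch of the path in which the bonds change; N2-N7 reaches half of its change at 55% of that stretch; C5-C3 reaches half of its change at 73% of that stretch. The blind forecast that N7-C3 would form largely after the cleavage of N2-N7 does not hold. On the shape of the path, the blind forecast that the path would run in two stages does not hold: along the path the bonds change in one stage.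

At 53% of the stretch of the path in which the bonds change the path is not yet at its end: the energy there lies 83.2 kcal/mol above the minimum at the product end of the path. The step has a reaction energy of -18.1 kcal/mol in electronic energy between the minima at the two ends of the path at B3LYP-D3(BJ)/def2-SVP in the gas phase.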